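The forecaster pictured a single event on seeing the two structures: a methyl group that would hop from one atom to its neighbour. Put the structures side by side yourself. The reactant is `C/C(N)=[N+:7](/[O-:3])[CH3:8]` and the product is `C/C(N)=[N:7]/[O:3][CH3:8]`. The methyl carbon C8 is bonded to N7 on the left and to O3 on the right, and N7 and O3 are bonded to each other in both drawings. N7 carries a formal positive charge and O3 a formal negative one in the reactant, and neither carries a formal charge in the product.

What would such a migration cost? The forecaster reasoned that a carbon bridging two directly bonded atoms should be costly to reach. It reasoned that the bond between the two termini would give a bridging alkyl group hardly any support. The forecaster thought the amino group on the imine carbon would push electron density toward N7 and ease the departure of the methyl group. It thought the oxide oxygen would help as a strong nucleophile toward the departing carbon. Even with these aids the forecaster expected the barrier to be high.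

And the look of the saddle point? The forecaster argued that a product expected to be the stabler partner would pull the transition state toward the reactant side. It reasoned that the three-centre bridge should nevertheless keep the two partial bonds alike in length, both of them stretched. The forecaster concluded that the bridge would be nearly symmetric and that the transition state would be central.

Now turn to the calculation, and take the geometry as your starting point. How long is the bond from C8 to the oxygen at the saddle point? The optimised structure has C8-O3 at 1.85 Å at the transition state. On this distance, the forecast of 1.98 Å for C8-O3 is 0.13 Å longer than the calculated value and counts as a hit. Look next at the bond to nitrogen, where the same structure shows C8-N7 at 1.79 Å. The forecast of 2.00 Å for C8-N7 is 0.21 Å longer than the calculated value.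

How high does the molecule have to go? You need a convention here: what follows is electronic energy at ωB97M-V/def2-TZVP on geometries from B3LYP-D3(BJ)/def2-SVP in the gas phase wherever nothing else is named, with each barrier counted from the minimum at the reactant end of the path. The migration of the methyl group meets a barrier in electronic energy above the minimum at the reactant end of the path at ωB97M-V/def2-TZVP//B3LYP-D3(BJ)/def2-SVP in the gas phase that comes to 67.7 kcal/mol. For the height, then, the blind forecast of 52.0 kcal/mol for the barrier in electronic energy above the minimum at the reactant end of the path at ωB97M-V/def2-TZVP//B3LYP-D3(BJ)/def2-SVP in the gas phase lies 15.7 kcal/mol under the calculated value.

One question is left: where on the way from reactant to product does this saddle point stand? A word on definitions: charges are IAO charges and bond orders are Wiberg bond orders in the IAO basis, at B3LYP-D3(BJ)/def2-SVP. By that measure, the two forming and breaking bonds have made 44% of their change in bond order on average at the transition state. As to its place on the path, the blind forecast that the transition state would be central holds: the saddle point is central.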